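Two bonds have to be made and one broken in `Clc1ccc([C:9]#[CH:7])cc1.Cl[B:6](Cl)[Cl:8]>>Clc1ccc(/[C:9](=[CH:7]/[Cl:8])[B:6](Cl)Cl)cc1`: C9-B6 forms, C7-Cl8 forms and B6-Cl8 breaks, while C9-C7 is drawn triple on the left and double on the right.

As drawn, from left to right, this step is a haloboration of an alkyne, boron and the halogen adding to one side over four centres.

Before any number is trusted, several things have to be known. How high does the saddle point of this step stand above the separated molecules? When somebody quotes "the barrier", which kind of energy is meant, at which level and in which medium? Does the answer move when any of these choices moves?

A number needs its terms stated at the outset. The level is ωB97M-V/def2-TZVP//B3LYP-D3(BJ)/def2-SVP in the gas phase, the energies are given in electronic energy and a barrier is counted from the separated molecules, unless something else is named. Under those terms the calculation arrives at a barrier that comes to 19.8 kcal/mol in electronic energy above the separated molecules at ωB97M-V/def2-TZVP//B3LYP-D3(BJ)/def2-SVP in the gas phase.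

What does zero-point energy do to that figure? The computed value is a barrier that comes to 20.1 kcal/mol in electronic energy with zero-point energy above the separated molecules at ωB97M-V/def2-TZVP//B3LYP-D3(BJ)/def2-SVP in the gas phase. As a cross-check, going from electronic energy to electronic energy with zero-point energy at B3LYP-D3(BJ)/def2-SVP in the gas phase moves the barrier, counted from the separated molecules, by 0.3 kcal/mol: the two values count as about the same.

Thermal terms come next. The enthalpy of activation is the difference in enthalpy between the saddle point and the separated molecules, the heat taken up at constant pressure in reaching that point. For this step the calculation has a barrier that comes to 19.8 kcal/mol in enthalpy above the separated molecules at ωB97M-V/def2-TZVP//B3LYP-D3(BJ)/def2-SVP in the gas phase. Going from electronic energy to enthalpy at B3LYP-D3(BJ)/def2-SVP in the gas phase moves the barrier, counted from the separated molecules, by 0.0 kcal/mol: the two values count as about the same.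

What of free energy, in its harmonic form? Here the saddle point carries a barrier that comes to 31.6 kcal/mol in free energy (harmonic, 1 atm) above the separated molecules at ωB97M-V/def2-TZVP//B3LYP-D3(BJ)/def2-SVP in the gas phase. Going from electronic energy to free energy (harmonic, 1 atm) at B3LYP-D3(BJ)/def2-SVP in the gas phase raises the barrier, counted from the separated molecules, by 11.8 kcal/mol.

Does the treatment of the low modes matter? Treated after Grimme, they leave a barrier that comes to 32.5 kcal/mol in free energy (low modes after Grimme, 1 atm) above the separated molecules at ωB97M-V/def2-TZVP//B3LYP-D3(BJ)/def2-SVP in the gas phase. Going from electronic energy to free energy (low modes after Grimme, 1 atm) at B3LYP-D3(BJ)/def2-SVP in the gas phase raises the barrier, counted from the separated molecules, by 12.7 kcal/mol.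

And the standard state? Moving to the other standard state in the harmonic treatment yields a barrier that comes to 29.7 kcal/mol in free energy (harmonic, 1 M) above the separated molecules at ωB97M-V/def2-TZVP//B3LYP-D3(BJ)/def2-SVP in the gas phase. Going from electronic energy to free energy (harmonic, 1 M) at B3LYP-D3(BJ)/def2-SVP in the gas phase raises the barrier, counted from the separated molecules, by 9.9 kcal/mol. With the low modes after Grimme and that same standard state, the calculation settles on a barrier that comes to 30.6 kcal/mol in free energy (low modes after Grimme, 1 M) above the separated molecules at ωB97M-V/def2-TZVP//B3LYP-D3(BJ)/def2-SVP in the gas phase. Going from electronic energy to free energy (low modes after Grimme, 1 M) at B3LYP-D3(BJ)/def2-SVP in the gas phase raises the barrier, counted from the separated molecules, by 10.8 kcal/mol.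

Keep the structures and change the level: what then? On the geometries optimised at B3LYP-D3(BJ)/def2-SVP, the saddle point's and those of the minima on both sides, the barrier in electronic energy above the separated molecules in the gas phase comes to 15.9 kcal/mol at B3LYP-D3(BJ)/def2-SVP, 24.3 kcal/mol at B3LYP/6-31G(d), 18.7 kcal/mol at M06-2X/6-31G(d) and 19.8 kcal/mol at ωB97M-V/def2-TZVP. Each change can also be stated as a shift. In electronic energy in the gas phase, the change from B3LYP-D3(BJ)/def2-SVP to B3LYP/6-31G(d)//B3LYP-D3(BJ)/def2-SVP raises the barrier, counted from the separated molecules, by 8.4 kcal/mol. In electronic energy in the gas phase, the change from B3LYP-D3(BJ)/def2-SVP to M06-2X/6-31G(d)//B3LYP-D3(BJ)/def2-SVP raises the barrier, counted from the separated molecules, by 2.8 kcal/mol.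

What does a surrounding continuum do to the barrier? Two solvents were tried, each with two models. Taking the first solvent, at B3LYP-D3(BJ)/def2-SVP, in electronic energy, a conductor-like polarizable continuum model of acetonitrile in place of the gas phase lowers the barrier, counted from the separated molecules, by 3.4 kcal/mol. With its other model, at B3LYP-D3(BJ)/def2-SVP, in electronic energy, the SMD (solvation model based on density) continuum model of acetonitrile in place of the gas phase lowers the barrier, counted from the separated molecules, by 3.4 kcal/mol. Turning to the second solvent, at B3LYP-D3(BJ)/def2-SVP, in electronic energy, a conductor-like polarizable continuum model of toluene in place of the gas phase lowers the barrier, counted from the separated molecules, by 1.7 kcal/mol. With its other model, at B3LYP-D3(BJ)/def2-SVP, in electronic energy, the SMD (solvation model based on density) continuum model of toluene in place of the gas phase lowers the barrier, counted from the separated molecules, by 1.1 kcal/mol.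

Where does the step lead?

The step has a -11.3 kcal/mol reaction energy in electronic energy between the minima at the two ends of the path at B3LYP-D3(BJ)/def2-SVP in the gas phase. The path shows a -10.3 kcal/mol reaction energy in electronic energy between the minima at the two ends of the path at ωB97M-V/def2-TZVP//B3LYP-D3(BJ)/def2-SVP in the gas phase.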